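What sits on and next to the reacting atoms in `CC(=O)N(C)[C:4](=[CH2:7])[N-:1][N+:5]#[C:9]c1ccccc1>>CC(=O)N(C)[C:4]1=[N:1][N:5]=[C:9](c2ccccc2)[CH2:7]1`?

As drawn, from left to right, this step is a 1,5-electrocyclisation of an N-vinyl nitrile imine.

Which groups stand on the carbon atoms at the two sides of the reacting chain? C4 carries a nitrogen that bears a methyl group and an acetyl group, so the substituent at C4 joins it through nitrogen. C9 carries a phenyl group. C7 carries two hydrogens and is a methylene end.

How are the reacting atoms linked in the reactant? They make an open chain of five atoms: C7, C4, N1, N5, C9. C7 is joined to C4 by a double bond, and C4 to N1 by a single bond. N1 bears a formal negative charge and N5 a formal positive charge, with a single bond between these two nitrogens. N5 is joined to C9 by a triple bond. C7 and C9 are the two ends of the chain, and the reactant has no bond between them.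

Which bond is new? C9-C7 forms and joins the two ends of the chain. No bond breaks, and no hydrogen changes its atom.

What becomes of the bonds already present? C4-C7 drops to a single bond. N1-C4 rises to a double bond. C9-N5 drops from a triple bond to a double bond. The bond between the two nitrogens is single on both sides as drawn.

What is new in the product? It holds a five-membered ring with two adjacent nitrogens, and it carries no formal charges. The acetyl, methyl and phenyl groups stand on the same atoms as in the reactant.

In this class one molecule passes through the saddle point; level, geometries and harmonic frequencies: B3LYP-D3(BJ)/def2-SVP, gas phase; both barriers count from the reactant at its lowest located minimum. Zero-point energy is what a molecule's vibrations keep at absolute zero; a barrier takes in its change from starting point to saddle point. The barrier goes from 16.9 kcal/mol in electronic energy to 16.6 kcal/mol with zero-point energy: by -0.3 kcal/mol. In the 99 reactions counted for this class the median correction is -0.7 kcal/mol, four in five from -0.8 kcal/mol to -0.5 kcal/mol. For a further reaction of the class: its electronic barrier less 0.7 kcal/mol, margin 0.2 kcal/mol: enough in at least four of five counted reactions. Here: 16.9 kcal/mol less 0.7 kcal/mol leaves 16.2 kcal/mol, against 16.6 kcal/mol computed: 0.4 kcal/mol apart, outside the margin.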